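`C[C@@H](C(=O)C(F)(F)F)[c:1]1[n:9][s:5][c:6](=O)[o:4]1>>C[C@@H](C(=O)C(F)(F)F)[C:1]#[N+:9][S-:5].O=[C:6]=[O:4]`

`C[C@H](C1CC1)[c:1]1[n:9][s:5][c:6](=O)[o:4]1>>C[C@H](C1CC1)[C:1]#[N+:9][S-:5].O=[C:6]=[O:4]`

Taken from left to right as drawn, the one reaction is a loss of carbon dioxide from a 1,3,4-oxathiazol-2-one to a nitrile sulfide and so is the other.

One swap separates the two structures: the trifluoroacetyl member carries a trifluoroacetyl group where the cyclopropyl member carries a cyclopropyl group. Left-hand side, both members: one molecule, a five-membered ring of C1, N9, S5, C6 and O4, with a carbonyl oxygen on C6 and the side chain on C1. Right-hand side, both members: two molecules, a nitrile sulfide and carbon dioxide. Carbon dioxide holds C6, O4 and the carbonyl oxygen. The nitrile sulfide holds C1, N9 and S5 as an open chain, with a formal plus on N9 and a formal minus on S5. Two bonds are gone: C1-O4 breaks and S5-C6 breaks. No pair of atoms that was unbonded on the left-hand side is bonded on the right-hand side. C1-N9 is drawn as a triple bond on the right-hand side, and C6-O4 rises to a double bond. Note for later: the changed group is on none of these labelled atoms. It is attached to the carbon next to C1, the one bearing the methyl group and a hydrogen, on both sides of each reaction.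

Neither kind of energy has structures of its own: structures and harmonic frequencies are those of B3LYP-D3(BJ)/def2-SVP; the level B3LYP-D3(BJ)/def2-SVP and the gas phase are common to the four reaction energies; both reaction energies are defined alike: the difference between the separate, relaxed molecules of the two sides, with the left-hand side subtracted; a difference of 1.0 kcal/mol or less is too close to call; above that, the lower reaction energy is the more negative or less positive one; a molecule's zero-point-corrected energy takes in, beside the electronic energy, the energy that its harmonic vibrations keep at absolute zero.

In electronic energy the trifluoroacetyl member shows a reaction energy of 17.8 kcal/mol, the cyclopropyl member one of 16.1 kcal/mol: the cyclopropyl member is lower in reaction energy by 1.7 kcal/mol.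

The trifluoroacetyl member has a reaction energy of 15.2 kcal/mol in the zero-point-corrected energy, the cyclopropyl member one of 13.5 kcal/mol: the cyclopropyl member is lower in reaction energy by 1.7 kcal/mol.

The difference, the cyclopropyl member's reaction energy less the trifluoroacetyl member's, is what a formal exchange would cost or give: the cyclopropyl member's reaction forwards together with the trifluoroacetyl member's backwards.

The step from electronic energy to the zero-point-corrected energy changes the reaction energy of the trifluoroacetyl member by -2.6 kcal/mol and that of the cyclopropyl member by -2.6 kcal/mol; the difference is -1.7 kcal/mol both times: unchanged to the tenth.

For this class the count runs over 189 pairs, which draw on 157 reactions: the median shift of a reaction energy is 2.5 kcal/mol in size, the median change of a difference 0.1 kcal/mol; eight in ten differences change by 0.1 kcal/mol or less; a lower member is named in electronic energy in 50 pairs; in the zero-point-corrected energy that member stays lower in 48, gives way in none, and the call is too close in 2; this pair was itself counted.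

Looking ahead to the next pair of this class, estimate the difference in the zero-point-corrected energy by the one in electronic energy; eight times out of ten the two lie within 0.1 kcal/mol; in 48 of the 50 ranked pairs the lower member stays the same; single reaction energies are shifted at least twice as much, 2.5 kcal/mol against 0.1 kcal/mol in the median; agreement between the two settings is counted; the accuracy of the harmonic treatment is a separate matter.

In this pair the difference is the same to the tenth at both settings, within the rule's 0.1 kcal/mol; and the cyclopropyl member keeps the lower reaction energy from electronic energy to the zero-point-corrected energy.

How often such an estimate holds was counted on some computed cases of the class; for further cases it may hold less often.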